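In `C/[C:6](C[N:5]=[C:2]=O)=[CH:9]/N>>C[C:6]12C[N:5]1[C:2](=O)[CH:9]2N` the bonds C9-C2 and C6-N5 form, and C6-C9 and N5-C2 each drop to a single bond. In this step, as in every member of its class, a carbon-carbon bond forms, a carbon-nitrogen bond forms, a carbon-carbon double bond becomes a single bond and a carbon-nitrogen double bond becomes a single bond; the members are steps that start from one molecule, all from a public data set and recomputed here. For the class it counts which bonds change and which of them share an atom, nothing else in the molecule; no member has more than 9 non-hydrogen atoms.

What does the starting molecule hold? It is one open chain, with no ring. C6 bears a methyl group and a methylene group and is doubly bonded to C9. C9 carries one hydrogen and an amino group. The methylene group links C6 to N5, the nitrogen of an isocyanate group, and C2 in that group is doubly bonded to N5 and to oxygen.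

Which atoms meet? The two alkene carbons, C6 and C9, are the partners of N5 and C2 of the isocyanate group, and the methylene group ties C6 to N5 through one carbon. At the saddle point the reacting atoms form a ring of four atoms.

What is new in the product? Two rings share the C6-N5 bond: a three-membered ring of C6, N5 and the methylene carbon, and a four-membered ring of C6, N5, C2 and C9. C2 is now a carbonyl carbon, bonded to N5 and C9. C6 bears the methyl group, the methylene group, N5 and C9, and C9 bears the amino group, one hydrogen, C2 and C6. N5 has three single bonds, all within the rings.

Both barriers are electronic energies in the gas phase, counted from the minimum at the reactant end of the path, on geometries from B3LYP-D3(BJ)/def2-SVP.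

This step's barrier is 58.9 kcal/mol at M06-2X/def2-TZVP and 55.2 kcal/mol at ωB97M-V/def2-TZVP: it moves by -3.7 kcal/mol. The class's own record, 91 steps computed alike: a median move of -1.3 kcal/mol, eight of ten from -2.8 kcal/mol to +0.5 kcal/mol: this step lies under the lower end of that span. The class's median move, -1.3 kcal/mol, is smaller than the allowance, so it is the allowance that counts; the barrier at ωB97M-V/def2-TZVP of a next step computed alike is estimated by its barrier at M06-2X/def2-TZVP with the class's median added, give or take 1.8 kcal/mol: in the class itself that held for eight of ten or more of the steps. For this step the sum of 58.9 kcal/mol and the median is 57.6 kcal/mol; the barrier at ωB97M-V/def2-TZVP is 55.2 kcal/mol, 2.4 kcal/mol away, outside the allowance; without the median the distance is 3.7 kcal/mol. This step is one of the 91 steps counted.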